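The forecaster thought at once of the two ends of one conjugated chain. The reaction as drawn is `CC[CH2:1]\[CH:6]=[CH:2]/[CH:8]=[CH:7]\[CH:3]=[CH:10]\C>>CC/[CH:1]=[CH:6]/[CH:2]=[CH:8]\[CH:7]=[CH:3]/[CH2:10]C`. As drawn, from left to right, this step is a [1,7]-sigmatropic hydrogen shift. Read from the structures, the chain runs C1, C6, C2, C8, C7, C3, C10. An ethyl group stands on C1 and a methyl group on C10. H1 starts on C1, the saturated end of the chain on the left side, and ends on C10, the saturated end on the right side. The bonds C6-C2, C8-C7 and C3-C10 are drawn double on the left side, and C1-C6, C2-C8 and C7-C3 are drawn double on the right side.

The forecaster reasoned that both termini carried only alkyl groups, and it judged these groups nearly equivalent electronically. The forecaster reasoned that neither side would gain extra conjugation. The forecaster concluded that the energy change should be balanced, and it expected a central transition state. It expected H1 to stand roughly equidistant from C1 and C10, with each partial bond stretched to the same length. The forecaster pictured the chain twisting into a helix to bring its ends together. It reasoned that this twist would cost conformational energy and part of the conjugation. The forecaster argued that a concerted, allowed path with no charge separation should keep that cost in check, and it guessed a figure for the barrier on that reckoning.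

The optimised saddle point has a single imaginary frequency of 1454i cm-1. On the breaking side, the path opens with an H1-C1 distance of 1.11 Å at the reactant end of the path. The saddle point has an H1-C1 distance of 1.37 Å at the transition state. The forecast of 1.40 Å for H1-C1 is 0.03 Å longer than the calculated value and counts as a hit. On the forming side, the saddle point has an H1-C10 distance of 1.37 Å. For this second contact, the forecast of 1.40 Å for H1-C10 is 0.03 Å longer than the calculated value and counts as a hit. The path closes with an H1-C10 distance of 1.11 Å at the product end of the path. Turning to the mode itself, of the stretching of the two forming and breaking bonds in the imaginary mode, H1-C1 makes up 50%.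

How far each bond has come is the next matter, and charges are IAO charges and bond orders are Wiberg bond orders in the IAO basis, at B3LYP-D3(BJ)/def2-SVP. The two partial bonds show an H1-C1 bond order of 0.45 at the transition state and an H1-C10 bond order of 0.45. The chain shows a C1-C6 bond order of 1.34, a C2-C8 bond order of 1.41 and a C7-C3 bond order of 1.46. Its other three bonds show a C6-C2 bond order of 1.46, a C8-C7 bond order of 1.41 and a C3-C10 bond order of 1.34. H1-C1 stands at 52% of its change in bond order, and H1-C10 stands at 48% of its change in bond order. On average the two forming and breaking bonds stand at 50% of their change in bond order. H1-C1 and H1-C10 are about equally far along at the transition state. As to the look of the saddle point, the blind forecast that the transition state would be central holds: the saddle point is central. Along the path the bonds change in one stage.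

The height of the climb is the remaining question. For what follows, energies are given in electronic energy with zero-point energy at ωB97M-V/def2-TZVP//B3LYP-D3(BJ)/def2-SVP in the gas phase, unless something else is named, and a barrier is counted from the reactant at its lowest located minimum. Two continuum models give a first view of the surroundings. Going from the gas phase to a conductor-like polarizable continuum model of toluene at B3LYP-D3(BJ)/def2-SVP, in electronic energy, moves the barrier, counted from the reactant at its lowest located minimum, by 0.3 kcal/mol, which counts as about the same. Going from the gas phase to a conductor-like polarizable continuum model of acetonitrile at B3LYP-D3(BJ)/def2-SVP, in electronic energy, moves the barrier, counted from the reactant at its lowest located minimum, by 0.5 kcal/mol, which counts as about the same. The choice of functional and basis set comes next. The barrier in electronic energy with zero-point energy above the reactant at its lowest located minimum in the gas phase, always with the saddle point and the minima on both sides as optimised at B3LYP-D3(BJ)/def2-SVP, comes to 20.0 kcal/mol at B3LYP-D3(BJ)/def2-SVP, 24.7 kcal/mol at B3LYP/6-31G(d), 18.2 kcal/mol at PBE0-D3(BJ)/def2-SVP, 21.7 kcal/mol at ωB97X-D/def2-SVP and 26.0 kcal/mol at ωB97M-V/def2-TZVP. The blind forecast of 22.0 kcal/mol for the barrier in electronic energy with zero-point energy above the reactant at its lowest located minimum at ωB97M-V/def2-TZVP//B3LYP-D3(BJ)/def2-SVP in the gas phase lies 4.0 kcal/mol under the calculated value.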